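The forecaster could see the structures, the bonds that change, the level and the medium, and it could see no number of the calculation. The step as drawn is `Cl[C:5]([CH:1]=[C:6]=[O:10])=[O:7].CC[CH:9]=[O:2]>>CC[C@H:9]1[O:7][C:5](Cl)=[CH:1][C:6](=[O:10])[O:2]1`. As drawn, from left to right, this step is a [4+2] cycloaddition of an alpha-oxoketene with a carbonyl compound to a 1,3-dioxin-4-one. Partner A is `[O:10]=[C:6]=[CH:1][C:5](=[O:7])Cl`, which bears C1, C5, C6, O7 and O10, and partner B is `CC[CH:9]=[O:2]`, which bears O2 and C9.

What can be read off the drawing? The chlorine sits on C5, which also carries O7 as a carbonyl oxygen and is joined to C1. C1 is joined to C6 by a double bond, and C6 holds O10 by another. In partner B the ethyl group stands on C9, which is double-bonded to O2. Two new bonds form, O7-C9 and C6-O2. C5-C1 rises to a double bond. O7-C5 drops to a single bond, and so do C1-C6 and C9-O2. O10 stays outside the ring as a carbonyl oxygen. The product, as drawn, holds a six-membered ring.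

What would somebody expect from this drawing alone? The forecaster reasoned that C6 was highly electrophilic and that O2 was the best nucleophile present. It thought that the chlorine on C5 and the acyl conjugation would sharpen C6 further. It expected C6-O2 to have come further at the transition state while O7-C9 would still be long. The forecaster concluded that the transition state should be early because C6-O2 would be short of complete and O7-C9 would only have begun. It argued that the exothermic ring closure should also push the saddle point toward the reactants. The forecaster inferred the height of the barrier from the pairing of a very electrophilic ketene with a plain aldehyde.

Where do the two new bonds stand at the saddle point? The calculation locates it with a single imaginary frequency of 187i cm-1. C6-O2 makes up 66% of the stretching of the two forming bonds in the imaginary mode. The optimised structure has a C6-O2 distance of 1.83 Å at the transition state. The forecast of 1.85 Å for C6-O2 is 0.02 Å longer than the calculated value and counts as a hit. The other new bond shows an O7-C9 distance of 2.22 Å. The forecast of 2.35 Å for O7-C9 is 0.13 Å longer than the calculated value and counts as a hit.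

How far have these bonds come? Their goal is the product end of the path, with a C6-O2 distance of 1.38 Å at the product end of the path and an O7-C9 distance of 1.44 Å. The bond orders are of Wiberg's kind, in the IAO basis and the charges are IAO charges, at B3LYP-D3(BJ)/def2-SVP. The saddle point carries C6-O2 with a bond order of 0.39 at the transition state and O7-C9 with a bond order of 0.14. Measured against the whole path, C6-O2 stands at 39% of its change in bond order, and O7-C9 stands at 15% of its change in bond order. The two forming bonds have made 27% of their change in bond order on average. The blind forecast that the transition state would be early holds: this is an early transition state.

What does the rest of the frame look like at this point? Inside partner A the calculation has C5-C1 with a bond order of 1.25 at the transition state, O7-C5 with a bond order of 1.66 and C1-C6 with a bond order of 1.38. Its ketene carbonyl shows O10-C6 with a bond order of 1.98. Inside partner B the old carbonyl shows C9-O2 with a bond order of 1.63.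

Which pairing of frontier orbitals has the smaller gap? The gap from the HOMO of partner B to the LUMO of partner A at B3LYP-D3(BJ)/def2-SVP, 4.6 eV, is smaller than the gap from the HOMO of partner A to the LUMO of partner B at B3LYP-D3(BJ)/def2-SVP, 7.3 eV.

What does the saddle point cost? The level is ωB97M-V/def2-TZVP//B3LYP-D3(BJ)/def2-SVP in the gas phase and the energies are given in electronic energy, unless something else is named; a barrier is counted from the separated molecules. The bill for shape opens with 19.1 kcal/mol of electronic energy to distort partner A into its transition-state shape at B3LYP-D3(BJ)/def2-SVP in the gas phase. It goes on with 2.6 kcal/mol of electronic energy to distort partner B into its transition-state shape at B3LYP-D3(BJ)/def2-SVP in the gas phase. Against these stands an electronic interaction energy of -23.5 kcal/mol between the two distorted partners at the transition state at B3LYP-D3(BJ)/def2-SVP in the gas phase.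

Where does the step end, and how high is its pass? Across the whole step the calculation reports a reaction energy of -22.9 kcal/mol in electronic energy between the separate, relaxed molecules of the two sides at ωB97M-V/def2-TZVP//B3LYP-D3(BJ)/def2-SVP in the gas phase. The saddle point itself carries a barrier in electronic energy above the separated molecules at ωB97M-V/def2-TZVP//B3LYP-D3(BJ)/def2-SVP in the gas phase that comes to 2.6 kcal/mol. The blind forecast of 14.0 kcal/mol for the barrier in electronic energy above the separated molecules at ωB97M-V/def2-TZVP//B3LYP-D3(BJ)/def2-SVP in the gas phase lies 11.4 kcal/mol over the calculated value.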